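`C1CN(c2ccc(cn2)-c2[nH]c3ccc(cc3n2)Cl)CC[CH:10]1[O:7][C@H:6]1[CH2:3][CH2:4][C@@H:2]([CH2:5][CH2:9]1)[C:1](O)=[O:8]`

You asked what moves here, and the answer is the ring C2-C4-C3-C6-C9-C5, a loop of six carbons in the middle of the molecule. Here is the whole structure: `C1CN(c2ccc(cn2)-c2[nH]c3ccc(cc3n2)Cl)CC[CH:10]1[O:7][C@H:6]1[CH2:3][CH2:4][C@@H:2]([CH2:5][CH2:9]1)[C:1](O)=[O:8]`. What happens here is a cyclohexane ring moving out of its chair. Start and end share one drawing, and every atom keeps its bonded neighbours throughout; what changes is the turning about bonds. Both energies and geometries come from OrbMol v2, a neural network potential. Now look at what the ring carries. C4, C3, C9 and C5 are plain methylene carbons, each with two hydrogens. C2 holds one hydrogen and C1, the carbon of a carboxylic acid, with O8 as its carbonyl oxygen. Across the ring, C6 holds one hydrogen and the ether oxygen O7. From O7 the chain runs to C10, a carbon of a piperidine ring. The nitrogen of that piperidine is bonded to a pyridine ring, and the pyridine carries a benzimidazole with a chlorine on its benzene half. That makes two substituents on the moving ring, an acid on one side and a long ring-bearing arm on the other.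

The drawing leaves some things open. Which way do C1 and O7 point from the ring at the start? Is this chair the lower of the pair? What shape does the ring reach, and does anything outside it turn too? Take these in order. In the chair, C1 on C2 is axial and O7 on C6 is axial. Whether this chair is the lower of the two was not computed. The two minima are a chair and a twist-boat. At the top the total pucker of the ring comes to 0.58 Å; it is 0.56 Å in the chair and 0.78 Å in the twist-boat. The group joined through C1-C2 turns as well. A turn about C6-O7 comes with the motion.

Now for the cost of the step, the last thing the drawing leaves open. Values are gas-phase electronic energy, counted from the first minimum, except where stated. Leaving the chair, the ring meets a barrier of 11.9 kcal/mol in electronic energy. The barrier is that of one initial conformer. Adding thermal terms gives 11.6 kcal/mol as the free energy of activation at 298 K (low modes after Grimme). The potential approximates ωB97M-V/def2-TZVPD. The step ends 6.0 kcal/mol above its start in electronic energy. The twist-boat, for its part, needs 5.9 kcal/mol in electronic energy for the reverse step. The free energy of the step at 298 K comes to 5.3 kcal/mol. The step ends short of the other chair, which was not computed.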